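Read as drawn, the reactant `[CH2:9]=[CH:5][O:4][CH2:2][C:1]#[C:7]c1ccoc1` carries a furyl ring on the alkyne carbon C7, bonded through a ring carbon. The other alkyne carbon, C1, bears the methylene C2, and C2 is joined through the ether oxygen O4 to a vinyl group made of C5 and the terminal methylene C9. In the labelled form, `c1cc([C:7]#[C:1][CH2:2][O:4][CH:5]=[CH2:9])co1`, the six atoms C7, C1, C2, O4, C5 and C9 stand in an unbroken chain, so joining its two ends closes a ring of six. The product `c1cc([C:7]([CH2:9][CH:5]=[O:4])=[C:1]=[CH2:2])co1` shows what has to happen. C9-C7 forms and O4-C2 breaks. C5-O4 rises to a double bond and becomes the aldehyde carbonyl, while C9-C5 drops to a single bond. C2-C1 rises to a double bond and C1-C7 drops to a double bond, which leaves an allene running over C7, C1 and C2, with the furyl ring still on C7.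

A forecaster who saw only these structures expected a single passage through a cyclic array of the six atoms, because no intermediate seemed plausible to it. The forecaster reasoned that the furyl group should ease the barrier somewhat by supporting the character developing at C7, and that the carbonyl gained at O4 would be a driving force. It thought that turning an alkyne into a cumulated allene would add a cost, so that the barrier should lie above that of the simplest allyl vinyl ether. On the sequence, the forecaster argued that the lone pair on oxygen would assist the cleavage and that the adjacent alkyne would stabilise positive charge at C2, so O4-C2 was expected to change before C9-C7. The forecaster judged that the energy release would not be enormous and that making and breaking would both be partial at the top, and it guessed a central transition state.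

Two conventions come before the numbers: energies are given in electronic energy at B3LYP-D3(BJ)/def2-SVP in the gas phase, unless something else is named, and a barrier is counted from the minimum at the reactant end of the path, and bond orders are Wiberg bond orders in the IAO basis and charges are IAO charges. The place to look at the reactant end is the gap between the two chain termini and the ether linkage: at 1% of the stretch of the path in which the bonds change the electronic energy at B3LYP-D3(BJ)/def2-SVP in the gas phase is 15.7 kcal/mol above the minimum at the reactant end of the path, with C9-C7 at 2.65 Å (bond order 0.04), O4-C2 at 1.46 Å (0.88). What matters next is the position of the energy maximum on this stretch, and the transition state comes at 40% of the stretch of the path in which the bonds change. Its height is a barrier in electronic energy above the minimum at the reactant end of the path at B3LYP-D3(BJ)/def2-SVP in the gas phase that comes to 28.0 kcal/mol. A single-point evaluation on the same geometries yields a barrier in electronic energy above the minimum at the reactant end of the path at ωB97M-V/def2-TZVP//B3LYP-D3(BJ)/def2-SVP in the gas phase that comes to 32.6 kcal/mol. Against the path's own value, the blind forecast of 29.0 kcal/mol for the barrier in electronic energy above the minimum at the reactant end of the path at B3LYP-D3(BJ)/def2-SVP in the gas phase came out 1.0 kcal/mol too high, which counts as a hit. As to location, the blind forecast that the transition state would be central does not hold: judged by how far the bond changes have come, the transition state is early.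

The sequence of the two sigma bonds is the remaining question about the passage. In the calculation, O4-C2 is half changed at 43% of the stretch of the path in which the bonds change, and C9-C7 is half changed at 51% of that stretch. The blind forecast that O4-C2 would change before C9-C7 along the path has the numbers leaning in its favour: they put O4-C2 ahead, though not by enough on every measure for a firm call. Regarding the number of stages, the forecast that the path would run in one stage holds: along the path the bonds change in one stage.

At the product end the same two contacts are the ones to inspect, now with the carbon-carbon link in place and the oxygen parted from its former methylene partner: at 98% of the stretch of the path in which the bonds change the electronic energy at B3LYP-D3(BJ)/def2-SVP in the gas phase is 4.3 kcal/mol below the minimum at the reactant end of the path, with C9-C7 at 1.58 Å (bond order 0.92), O4-C2 at 2.39 Å (0.04).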